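Notes to self on the aziridine aldehyde fragmentation. The forecaster could see the drawn structures, the list of bonds that change, the method and the medium. It could see no energy, no length and no bond order from the calculation.

What the structures say. The reactant `C[C@:3]1([CH:9]=[O:2])N[CH2:4]1` is a three-membered ring of C3, C4 and the nitrogen. C3 carries a methyl group and the formyl group, whose carbon is C9, with H9 and O2 on it. C4 carries H4. The products are carbon monoxide `[C-:9]#[O+:2]`, the unsaturated three-membered ring `C[C:3]1=[CH:4]N1` and dihydrogen `[H][H]`. To get there, C9-H9 breaks, C4-H4 breaks, C3-C9 breaks, and H4-H9 forms. That makes three bonds breaking and one forming. In the drawings C3-C4 rises to a double bond, and C9-O2 rises to a triple bond.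

Now the forecast. The forecaster reasoned that all four bond changes would have to be handled in a single event on a small ring. It thought that joining two carbon-bound hydrogens would get no polar help. The forecaster judged the ring hydrogen not to be acidic, and it thought the formyl hydrogen only weakly hydridic. The bond from C3 to the formyl carbon was thought to be a strong single bond. The forecaster argued that the unsaturated ring product should be very high in energy, so the step should be strongly uphill. It reasoned that the transition state would inherit much of that cost, so the barrier should come out high. From the uphill character the forecaster inferred that the saddle point should be late and look like the products. The forecaster pictured C3-C9 as strongly stretched there, and it expected H4-H9 to be close to its final length but still somewhat long.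

On to the calculation, geometry first. The two hydrogens start on separate carbons, with C9-H9 at 1.13 Å at the reactant end of the path and C4-H4 at 1.10 Å. At the saddle point they have left their carbons: the optimised structure has C9-H9 at 1.99 Å at the transition state and C4-H4 at 2.19 Å. Between the two hydrogens the computed structure shows H4-H9 at 0.79 Å, to be set beside H4-H9 at 0.76 Å at the product end of the path. The blind forecast of 0.95 Å for H4-H9 at the transition state was 0.16 Å too long.

The carbon-carbon bond to the formyl group is the next thing to look at. It begins with C3-C9 at 1.49 Å at the reactant end of the path, and the saddle point has C3-C9 at 1.72 Å at the transition state. For this distance, the forecast of 2.05 Å for C3-C9 was 0.33 Å too long.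

How far has each bond come? A convention for my own later reading: the charges are IAO charges and the bond orders are of Wiberg's kind, in the IAO basis. For the hydrogens, C4-H4 stands at 92% of its change in bond order at the transition state, and C9-H9 stands at 89% of its change in bond order. On the new bond, H4-H9 stands at 86% of its change in bond order. On the carbon-carbon side, C3-C9 stands at 33% of its change in bond order. Worth noting for the sequence: along the path C3-C9 lags behind C4-H4, and along the path the bonds change in one stage. The motion at the saddle point has a single imaginary frequency of 265i cm-1; within it, C4-H4 makes up 61% of the stretching of the four forming and breaking bonds in the imaginary mode and C9-H9 makes up 36% of the stretching of the four forming and breaking bonds in the imaginary mode. Over all four bonds, the four forming and breaking bonds have made 75% of their change in bond order on average at the transition state. As to where the saddle point sits on the path, the blind forecast that the transition state would be late holds: the saddle point is late.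

Energies come last. Convention: unless something else is named, an energy here is an electronic energy at B3LYP-D3(BJ)/def2-SVP in the gas phase, and a barrier is counted from the minimum at the reactant end of the path. The two ends of the path are separated by a reaction energy in electronic energy between the minima at the two ends of the path at B3LYP-D3(BJ)/def2-SVP in the gas phase that comes to 83.3 kcal/mol. The climb to the saddle point is a barrier in electronic energy above the minimum at the reactant end of the path at B3LYP-D3(BJ)/def2-SVP in the gas phase that comes to 96.2 kcal/mol. The blind forecast of 82.0 kcal/mol for the barrier in electronic energy above the minimum at the reactant end of the path at B3LYP-D3(BJ)/def2-SVP in the gas phase was 14.2 kcal/mol too low. For steps of this kind the more reliable ωB97M-V/def2-TZVP puts the reaction energy about 5 kcal/mol lower than B3LYP-D3(BJ)/def2-SVP does, which would make it about +78 kcal/mol for this step. For steps of this kind ωB97M-V/def2-TZVP puts the barrier about 4 kcal/mol higher than B3LYP-D3(BJ)/def2-SVP does, which would make it about 100 kcal/mol for this step.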